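Both paths start from the same two molecules, the sulfine `CC(=O)/[CH:2]=[S+:3]/[O-:8]` and the alkyne `C[C:4]#[C:5]Br`. The sulfine offers a chain of three atoms: C2, which bears a hydrogen and an acetyl group, is double-bonded to S3, and S3 carries O8, drawn with a positive charge on sulfur and a negative one on oxygen. The alkyne offers two carbons joined by a triple bond, C4 with a methyl group and C5 with a bromine. The ends of the chain, C2 and O8, each take up one alkyne carbon. Each product holds a five-membered ring, with sulfur and oxygen bonded to each other and a double bond between the two former alkyne carbons. Two bonds form on either path, C2-S3 drops to a single bond, and the triple bond C4-C5 is a double bond in the product.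

The fork lies in which alkyne carbon goes to which end of the chain. On one path, drawn as `CC(=O)/[CH:2]=[S+:3]/[O-:8].C[C:4]#[C:5]Br>>CC(=O)[C@@H:2]1[S:3][O:8][C:4](C)=[C:5]1Br`, C2-C5 and O8-C4 form: the carbon with the bromine is bonded to C2, and the carbon with the methyl group to O8. The bromo-bearing carbon at carbon path: this sulfine has two forms, and this step starts from the one with the larger group on carbon across from the oxygen; its barrier and reaction energy count from that form alone. On the other path, drawn as `CC(=O)/[CH:2]=[S+:3]/[O-:8].C[C:4]#[C:5]Br>>CC(=O)[C@H:2]1[S:3][O:8][C:5](Br)=[C:4]1C`, C2-C4 and O8-C5 form: the carbon with the bromine is bonded to O8, and the carbon with the methyl group to C2. The bromo-bearing carbon at oxygen path: this sulfine has two forms, and this step starts from the one with the larger group on carbon across from the oxygen; its barrier and reaction energy count from that form alone.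

Throughout, by bond order is meant the Wiberg bond order in the IAO basis, by charge the IAO charge, at B3LYP-D3(BJ)/def2-SVP. Three matters are open. How far have the new bonds come at each transition state? How high does each barrier stand above the common starting molecules? And what differs between the two saddle points, atom by atom?

At both transition states the reacting atoms form a ring of five atoms, and both are s-trans: the non-reacting carbonyl group on C2 has its oxygen on the side of its bond to C2 away from the double bond C2-S3. The optimised structure of the one path has lengths of 2.22 Å for C2-C5 and 2.22 Å for O8-C4 at the transition state of the bromo-bearing carbon at carbon path. That of the other has lengths of 2.29 Å for C2-C4 and 2.14 Å for O8-C5 at the transition state of the bromo-bearing carbon at oxygen path. As for the position along the paths, the transition state is early in both paths.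

Now to the barriers: unless something else is named, barriers are counted from the separated molecules and given in electronic energy, in the gas phase, at ωB97M-V/def2-TZVP//B3LYP-D3(BJ)/def2-SVP. In the calculation, from the bromo-bearing carbon at oxygen path to the bromo-bearing carbon at carbon path the barrier in electronic energy above the separated molecules at ωB97M-V/def2-TZVP//B3LYP-D3(BJ)/def2-SVP in the gas phase goes down by 2.3 kcal/mol, from 23.5 kcal/mol to 21.2 kcal/mol. The bromo-bearing carbon at carbon path is favoured over the bromo-bearing carbon at oxygen path, of the paths computed.

What sets the two saddle points apart? Turning to the carbon end of the sulfine chain, the charge on C2 at the transition state of the bromo-bearing carbon at oxygen path, -0.34 e, and that at the transition state of the bromo-bearing carbon at carbon path, -0.33 e, are about the same. At its oxygen end, the charge on O8 at the transition state of the bromo-bearing carbon at oxygen path, -0.66 e, is more positive than that at the transition state of the bromo-bearing carbon at carbon path, -0.69 e. Which alkyne carbon faces C2 and which faces O8 is what separates the paths, and so the next question is how the charges on C4 and C5 stand. The alkyne carbons show a charge of -0.23 e on C5 at the transition state of the bromo-bearing carbon at carbon path and a charge of 0.06 e on C4. Their counterparts show a charge of -0.06 e on C4 at the transition state of the bromo-bearing carbon at oxygen path and a charge of -0.12 e on C5.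

Turning to the ring products, the reaction energy in electronic energy between the separate, relaxed molecules of the two sides at ωB97M-V/def2-TZVP//B3LYP-D3(BJ)/def2-SVP in the gas phase on the bromo-bearing carbon at carbon path, -59.5 kcal/mol, is lower than that on the bromo-bearing carbon at oxygen path, -56.1 kcal/mol. The calculation also yields a second pair of barriers for the reader to weigh beside the gap given above: the barrier in electronic energy above the separated molecules at B3LYP-D3(BJ)/def2-SVP in the gas phase on the bromo-bearing carbon at oxygen path, 13.4 kcal/mol, is higher than that on the bromo-bearing carbon at carbon path, 11.4 kcal/mol.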